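Picture yourself in the forecaster's seat. What could the forecaster see? Two drawn molecules, the list of bonds that change, and the method to be used. What was hidden? Every number. The two molecules need names: partner A is `Cl[C:3]1=[CH:9][CH:8]=[CH:4]C1`, which bears C3, C4, C8 and C9, and partner B is `[CH2:7]=[CH:5]C#N`, which bears C5 and C7. Look at `Cl[C:3]1=[CH:9][CH:8]=[CH:4]C1`: a ring of five carbons with two double bonds, and chlorine standing on C3. Look at `N#C[CH:5]=[CH2:7]`: a double bond from C5 to C7, with the cyano group on C5 and a methylene end at C7. Two bonds form, C3-C5 and C4-C7, and the product `N#C[C@H:5]1[CH2:7][C@H:4]2[CH:8]=[CH:9][C@:3]1(Cl)C2` is bicyclic, with chlorine on the bridgehead C3. In the drawn structures C3-C9, C8-C4 and C5-C7 each drop to a single bond, and C9-C8 rises to a double bond.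

How did the reasoning run from there? The forecaster reasoned that the cyano group pulls electron density out of its alkene, and that this leaves the methylene end C7 as the carbon most open to attack. It thought that chlorine on C3 would strengthen the reactivity of the opposite terminus, C4. The forecaster concluded that C4-C7 should be the shorter of the two new contacts at the saddle point, while C3-C5 should stay longer, since it was thought to join the two carbons that carry substituents. On the energy, the forecaster judged the five-membered diene to be reactive and its partner to be moderately activated. It reasoned that chlorine would dampen the reactivity somewhat, so the barrier should lie a little above that of the parent pair. Since the step was expected to release energy with the new bonds still long, the forecaster expected an early transition state.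

Now to the calculation, geometry first. In the calculation the path runs in one stage, and the saddle point carries a single imaginary frequency of 471i cm-1. There the reacting atoms form a ring of six atoms, in the endo arrangement. How long is the contact between the two substituted carbons? The optimised structure has C3-C5 measuring 2.39 Å at the transition state; the forecast of 2.42 Å for C3-C5 came out 0.03 Å too long, which counts as a hit. And the contact at the unsubstituted ends? Here you find C4-C7 measuring 2.09 Å. For that distance, the forecast of 2.18 Å for C4-C7 came out 0.09 Å too long, which counts as a hit.

What do these lengths mean in terms of bonding? One convention before you read on: by bond order is meant the Wiberg bond order in the IAO basis, by charge the IAO charge, at B3LYP-D3(BJ)/def2-SVP. On that scale C3-C5 has made 28% of its change in bond order at the transition state, and C4-C7 has made 46% of its change in bond order. Next to these stands the mean: on average the two forming bonds stand at 37% of their change in bond order. On the position of the saddle point along the path, the blind forecast that the transition state would be early holds: the transition state is early.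

Does charge pass between the two molecules? It does: partner A has given up 0.14 e of charge at the transition state, and partner B has taken up 0.14 e of charge at the transition state. The frontier orbitals belong beside this, where the gap from the HOMO of partner A to the LUMO of partner B at B3LYP-D3(BJ)/def2-SVP, 4.2 eV, is smaller than the gap from the HOMO of partner B to the LUMO of partner A at B3LYP-D3(BJ)/def2-SVP, 7.2 eV.

That leaves the energies, and they too need a convention: what follows is electronic energy at ωB97M-V/def2-TZVP on geometries from B3LYP-D3(BJ)/def2-SVP in the gas phase wherever nothing else is named, with each barrier counted from the separated molecules. What does it cost to bend each molecule into its shape at the saddle point? You can set the two costs side by side: the electronic distortion energy of partner B at B3LYP-D3(BJ)/def2-SVP in the gas phase, 9.0 kcal/mol, is smaller than that of partner A, 16.5 kcal/mol. Against them stands an electronic interaction energy of -16.9 kcal/mol between the two distorted partners at the transition state at B3LYP-D3(BJ)/def2-SVP in the gas phase. On the geometry's own method the climb comes out as a barrier of 8.7 kcal/mol in electronic energy above the separated molecules at B3LYP-D3(BJ)/def2-SVP in the gas phase. The far side of the path lies at a -32.1 kcal/mol reaction energy in electronic energy between the separate, relaxed molecules of the two sides at ωB97M-V/def2-TZVP//B3LYP-D3(BJ)/def2-SVP in the gas phase. How high is the climb on the refined energies? The computed answer is a barrier of 14.2 kcal/mol in electronic energy above the separated molecules at ωB97M-V/def2-TZVP//B3LYP-D3(BJ)/def2-SVP in the gas phase. The blind forecast of 19.0 kcal/mol for the barrier in electronic energy above the separated molecules at ωB97M-V/def2-TZVP//B3LYP-D3(BJ)/def2-SVP in the gas phase came out 4.8 kcal/mol too high.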